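`O=c1o[cH:7][cH:2][cH:6][c:1]1F.[CH:8]#[CH:3]>>O=C1O[C@H:7]2[CH:2]=[CH:6][C@:1]1(F)[CH:8]=[CH:3]2`

`O=c1o[cH:7][cH:2][cH:6][c:1]1F.C[Si](C)(C)[C:3]#[CH:8]>>C[Si](C)(C)[C:3]1=[CH:8][C@:1]2(F)C(=O)O[C@H:7]1[CH:2]=[CH:6]2`

As drawn, from left to right, either reaction is a Diels-Alder reaction of a 2-pyrone with an alkyne.

A single thing differs between the two drawings: C3 of the alkyne carries a hydrogen in the hydrogen member and a trimethylsilyl group in the trimethylsilyl member. That group therefore sits directly on an atom that picks up a new bond, while C8 carries a hydrogen in both reactions. The pyrone is common to both: a six-membered lactone ring in which the carbonyl carbon is bonded to the ring oxygen. C1, which carries the fluorine, is the ring carbon bonded to the carbonyl carbon, and C7 is the ring carbon bonded to the ring oxygen. Two new bonds form, C1-C8 and C7-C3, and no bond breaks. C1-C6 and C2-C7 drop to single bonds, C6-C2 rises to a double bond, and C8-C3 goes from a triple bond to a double bond. Each product is a bridged bicyclic lactone with C1 and C7 as bridgeheads, linked by the C6-C2 double bond, by the C8-C3 double bond and by the carbonyl carbon with the ring oxygen. In the trimethylsilyl member's product, the silicon group stands on the double-bond carbon C3, which is bonded to C7.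

Either member's barrier starts from the separated molecules; both levels use one set of geometries, optimised at B3LYP-D3(BJ)/def2-SVP; the numbers compared are electronic energies in the gas phase; which barrier is the lower is said only for gaps over 1.0 kcal/mol.

For the hydrogen member the barrier at M06-2X/def2-TZVP is 21.1 kcal/mol, for the trimethylsilyl member it is 19.7 kcal/mol; the trimethylsilyl member's is the lower by 1.4 kcal/mol.

At ωB97M-V/def2-TZVP one finds a barrier of 21.3 kcal/mol for the hydrogen member and of 19.5 kcal/mol for the trimethylsilyl member, a gap of 1.8 kcal/mol with the trimethylsilyl member as the lower.

With the change of level the hydrogen member's barrier moves by +0.2 kcal/mol and the trimethylsilyl member's by -0.2 kcal/mol; taken as the trimethylsilyl member's barrier less the hydrogen member's, the gap is -1.4 kcal/mol at M06-2X/def2-TZVP and -1.8 kcal/mol at ωB97M-V/def2-TZVP, a move of 0.4 kcal/mol.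

With 533 pairs of 315 reactions of this class counted, a single barrier moves by a median of 0.5 kcal/mol, the gap of a pair by a median of 0.3 kcal/mol, signs left aside; eight of ten gaps stay within 0.6 kcal/mol; 319 of the pairs have a gap that is called at M06-2X/def2-TZVP: at ωB97M-V/def2-TZVP the order is kept in 273 of these, turned round in none and too close to call in 46; this pair is one of those counted.

If a further pair of this class is in question, carry the gap over from M06-2X/def2-TZVP to ωB97M-V/def2-TZVP unchanged and allow 0.6 kcal/mol, which covers eight cases of ten; a barrier by itself moves by 0.5 kcal/mol in the median, more than a gap (0.3 kcal/mol) but less than twice as far; these numbers leave aside how near either level comes to the truth.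

This pair's own move of the gap, 0.4 kcal/mol, lies within the 0.6 kcal/mol that covers eight cases of ten; the trimethylsilyl member has the lower barrier at M06-2X/def2-TZVP and at ωB97M-V/def2-TZVP alike: the order holds.

How often such an estimate holds was counted on some computed cases of the class; for further cases it may hold less often.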